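`FC(F)(F)[C:5]#[N+:9][O-:1].FC(F)(F)/[N:8]=[CH:4]/c1ccccc1>>FC(F)(F)[C:5]1=[N:9][O:1][C@H:4](c2ccccc2)[N:8]1C(F)(F)F` and `[CH:5]#[N+:9][O-:1].FC(F)(F)/[N:8]=[CH:4]/c1ccccc1>>FC(F)(F)[N:8]1[CH:5]=[N:9][O:1][C@H:4]1c1ccccc1`.

The two reactions drawn here belong to one class: read from left to right, each is a 1,3-dipolar cycloaddition of a nitrile oxide to an imine.

Both the trifluoromethyl member and the hydrogen member start from one and the same imine, and both bring the same three-atom chain of a nitrile oxide to it. In the imine, a double bond joins N8 to C4; N8 carries a trifluoromethyl group, and C4 carries a phenyl ring and a hydrogen atom. In the nitrile oxide, the chain runs C5, N9, O1, with a triple bond between C5 and N9, a formal positive charge on N9 and a formal negative charge on O1. The two ends of this chain add across the imine: the C5-N8 bond forms, and the O1-C4 bond forms. N8-C4 drops to a single bond, and C5-N9 goes from a triple to a double bond. As drawn, no bond breaks outright. The one group that is changed stands on C5, directly on an atom that gains a bond: a trifluoromethyl group in the trifluoromethyl member, a hydrogen atom in the hydrogen member. The trifluoromethyl group on N8 belongs to both members and is not the one varied. Each product is a five-membered ring of O1, N9, C5, N8 and C4, with a double bond between C5 and N9. C4 is a stereocentre, still bearing its phenyl ring and hydrogen atom.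

The level B3LYP-D3(BJ)/def2-SVP and the gas phase apply to every barrier here; one set of geometries, from B3LYP-D3(BJ)/def2-SVP, serves both kinds of energy, and the harmonic frequencies come from there too; either member's barrier starts from the separated molecules; which barrier is the lower is said only for gaps over 1.0 kcal/mol; a free energy here means 298.15 K and an ideal gas at 1 atm for every molecule; the free energy, unlike the electronic energy, counts that two separate molecules give up free motion to reach one saddle point.

The barriers in electronic energy are 6.3 kcal/mol for the trifluoromethyl member and 9.5 kcal/mol for the hydrogen member: the two lie 3.2 kcal/mol apart, and the trifluoromethyl member has the lower barrier.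

The trifluoromethyl member comes to a barrier of 20.8 kcal/mol in free energy, the hydrogen member to one of 22.1 kcal/mol; the gap is 1.3 kcal/mol, and the lower barrier is the trifluoromethyl member's.

From electronic energy to free energy the trifluoromethyl member's barrier moves by +14.5 kcal/mol and the hydrogen member's by +12.6 kcal/mol: the gap (the hydrogen member's barrier less the trifluoromethyl member's) goes from +3.2 kcal/mol to +1.3 kcal/mol and so moves by 1.9 kcal/mol.

For the 70 pairs counted in this class, which 61 reactions make up, a barrier's move has a median size of 13.1 kcal/mol, a gap's move one of 0.8 kcal/mol, and eight of ten gaps move by no more than 1.5 kcal/mol; among the 59 pairs with a called gap in electronic energy the order is the same in free energy for 46, the other way round for none and too close to call for 13; this pair is among those counted.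

For a further pair of this class, what the gap is in electronic energy serves as the estimate in free energy, and eight of ten stay within 1.5 kcal/mol of that; the barriers themselves move at least twice as far: 13.1 kcal/mol in the median against 0.8 kcal/mol; none of these numbers says how accurate the harmonic treatment is.

The gap of this pair moves by 1.9 kcal/mol, which lies beyond the 1.5 kcal/mol that covers eight cases of ten; the order of the two holds, with the trifluoromethyl member the lower in electronic energy as in free energy.

How often such an estimate holds was counted on some computed cases of the class; for further cases it may hold less often.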